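In `Cc1ccc([C@@H:8]2[CH2:6][C:7](=O)[CH2:4]2)cc1>>Cc1ccc([CH:8]=[CH2:4])cc1.O=[C:7]=[CH2:6]`, what happens to C6-C8 and C4-C7, and which other bonds must change for the two products to appear?

As drawn, from left to right, this step is a [2+2] cycloreversion of a cyclobutanone to a ketene and an alkene.

C6-C8 and C4-C7 are the two bonds that break. Let us read the reactant, `Cc1ccc([CH:8]2[CH2:6][C:7](=O)[CH2:4]2)cc1`, atom by atom. It has a four-membered ring made of C4, C7, C6 and C8. C7 is the carbonyl carbon, and it stands between C4 and C6, two methylene carbons with two hydrogens each. C8 stands across the ring from C7 and carries one hydrogen and a benzene ring, and that benzene ring has a methyl group para to C8.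

The ketene is `[CH2:6]=[C:7]=O`, in which C7 is doubly bonded to oxygen and to C6. C6-C7 rises to a double bond. The alkene is `[CH2:4]=[CH:8]c1ccc(C)cc1`, in which C8 carries the hydrogen and the benzene ring, and C4 is the methylene end. C8-C4 rises to a double bond.

The structures are the gas-phase ones throughout, and a solvent model is laid on them in single-point calculations; the barriers told here are electronic energies, all at B3LYP-D3(BJ)/def2-SVP; the zero of every barrier is the reactant at its lowest located minimum. From a conductor-like polarizable continuum model of acetonitrile to the SMD (solvation model based on density) continuum model of acetonitrile this step's barrier goes from 36.0 kcal/mol to 37.3 kcal/mol: the change of model shifts the barrier by +1.3 kcal/mol. Among the steps counted for the class, 53 in all, this change of model moves the barrier by +1.1 kcal/mol in the median; +0.8 kcal/mol to +1.4 kcal/mol covers eight of ten steps; this step is one of the counted; it lies within that span. If a further step of this class is in question, the estimate of the barrier in the SMD model of acetonitrile is the value in the conductor-like model of acetonitrile plus 1.1 kcal/mol; the margin on that is 0.3 kcal/mol, the farthest that the span runs from its median; that margin is on the change of model alone. Carried out on this step, the rule gives 36.0 kcal/mol plus 1.1 kcal/mol, that is 37.1 kcal/mol, and the calculation in the SMD model of acetonitrile has 37.3 kcal/mol, a distance of 0.2 kcal/mol, inside the margin; the barrier in the conductor-like model of acetonitrile, left as it is, lies 1.3 kcal/mol from the value computed in the SMD model of acetonitrile.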